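Start with what the drawing shows and nothing else. The reactant `C[C@@H:6]1[CH:9]=[C:5](c2ccccn2)[CH2:8][C:2]1=[O:3]` is a ketone with a five-membered ring. Its carbonyl carbon C2 carries O3 and is flanked by C6, which bears a methyl group, and by the methylene carbon C8. C9 and C5 share the ring double bond, and C5 bears a pyridyl group. The whole step is `C[C@@H:6]1[CH:9]=[C:5](c2ccccn2)[CH2:8][C:2]1=[O:3]>>C/[CH:6]=[CH:9]\[C:5](c1ccccn1)=[CH2:8].[C-:2]#[O+:3]`. The step drawn here, read from left to right, is a cheletropic loss of carbon monoxide from a cyclic ketone to a diene. What must change? C6-C2 and C8-C2 break, C6-C9 and C5-C8 rise to double bonds, C2-O3 rises to a triple bond, and C9-C5 drops to a single bond.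

What could one claim before any calculation? The forecaster reasoned that two strong carbon-carbon single bonds would break at once. It argued that the gain from the new bonds would come only late on the path. The forecaster expected the methyl group and the pyridyl group to help. The forecaster also argued that the reaction would be uphill in electronic energy. It reasoned that two sigma bonds would be traded for one pi bond and a strengthened carbonyl. The conjugation of the diene with the pyridyl group was thought to narrow that deficit.

A sceptic then asks what exactly is being counted: energies are given in electronic energy at ωB97M-V/def2-TZVP//B3LYP-D3(BJ)/def2-SVP in the gas phase, unless something else is named, and a barrier is counted from the reactant at its lowest located minimum. How high is the saddle point? The calculation places it at a barrier of 60.5 kcal/mol in electronic energy above the reactant at its lowest located minimum at ωB97M-V/def2-TZVP//B3LYP-D3(BJ)/def2-SVP in the gas phase. The blind forecast of 47.0 kcal/mol for the barrier in electronic energy above the reactant at its lowest located minimum at ωB97M-V/def2-TZVP//B3LYP-D3(BJ)/def2-SVP in the gas phase was 13.5 kcal/mol too low.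

But which energy is that, and what does it leave out? The first correction to ask about is zero-point energy, which brings a barrier of 58.0 kcal/mol in electronic energy with zero-point energy above the reactant at its lowest located minimum at ωB97M-V/def2-TZVP//B3LYP-D3(BJ)/def2-SVP in the gas phase. Thermal terms come next, with a barrier of 58.4 kcal/mol in enthalpy above the reactant at its lowest located minimum at ωB97M-V/def2-TZVP//B3LYP-D3(BJ)/def2-SVP in the gas phase. The free energy of activation is the free-energy difference between the saddle point and the reactant, the quantity that enters a rate expression. For it the calculation has a barrier of 57.5 kcal/mol in free energy (harmonic, 1 atm) above the reactant at its lowest located minimum at ωB97M-V/def2-TZVP//B3LYP-D3(BJ)/def2-SVP in the gas phase. What of the low modes? Their treatment yields a barrier of 57.5 kcal/mol in free energy (low modes after Grimme, 1 atm) above the reactant at its lowest located minimum at ωB97M-V/def2-TZVP//B3LYP-D3(BJ)/def2-SVP in the gas phase. And the standard state? The harmonic treatment yields a barrier of 57.5 kcal/mol in free energy (harmonic, 1 M) above the reactant at its lowest located minimum at ωB97M-V/def2-TZVP//B3LYP-D3(BJ)/def2-SVP in the gas phase, and the other treatment yields a barrier of 57.5 kcal/mol in free energy (low modes after Grimme, 1 M) above the reactant at its lowest located minimum at ωB97M-V/def2-TZVP//B3LYP-D3(BJ)/def2-SVP in the gas phase. Are these corrections peculiar to one method? Going from electronic energy to free energy (harmonic, 1 atm) at B3LYP-D3(BJ)/def2-SVP in the gas phase lowers the barrier, counted from the reactant at its lowest located minimum, by 3.0 kcal/mol.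

Does the barrier depend on the method? With the saddle point and the minima on both sides kept as optimised at B3LYP-D3(BJ)/def2-SVP, the barrier in electronic energy above the reactant at its lowest located minimum in the gas phase comes to 57.2 kcal/mol at B3LYP-D3(BJ)/def2-SVP, 59.6 kcal/mol at M06-2X/6-31G(d), 66.4 kcal/mol at ωB97X-D/def2-SVP and 60.5 kcal/mol at ωB97M-V/def2-TZVP. How far does each method stand from the one that made the geometries? Going from B3LYP-D3(BJ)/def2-SVP to M06-2X/6-31G(d)//B3LYP-D3(BJ)/def2-SVP, in electronic energy in the gas phase, raises the barrier, counted from the reactant at its lowest located minimum, by 2.4 kcal/mol, and going from B3LYP-D3(BJ)/def2-SVP to ωB97X-D/def2-SVP//B3LYP-D3(BJ)/def2-SVP, in electronic energy in the gas phase, raises the barrier, counted from the reactant at its lowest located minimum, by 9.2 kcal/mol.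

One question remains about the surroundings. Going from the gas phase to a conductor-like polarizable continuum model of acetonitrile at B3LYP-D3(BJ)/def2-SVP, in electronic energy, raises the barrier, counted from the reactant at its lowest located minimum, by 2.3 kcal/mol, and going from the gas phase to the SMD (solvation model based on density) continuum model of acetonitrile at B3LYP-D3(BJ)/def2-SVP, in electronic energy, raises the barrier, counted from the reactant at its lowest located minimum, by 3.6 kcal/mol. The other solvent is still to be tested. Going from the gas phase to a conductor-like polarizable continuum model of toluene at B3LYP-D3(BJ)/def2-SVP, in electronic energy, raises the barrier, counted from the reactant at its lowest located minimum, by 1.3 kcal/mol, and going from the gas phase to the SMD (solvation model based on density) continuum model of toluene at B3LYP-D3(BJ)/def2-SVP, in electronic energy, raises the barrier, counted from the reactant at its lowest located minimum, by 2.7 kcal/mol.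

Where does the step lead? The path shows a 27.0 kcal/mol reaction energy in electronic energy between the minima at the two ends of the path at ωB97M-V/def2-TZVP//B3LYP-D3(BJ)/def2-SVP in the gas phase. The geometry's own method shows a 31.2 kcal/mol reaction energy in electronic energy between the minima at the two ends of the path at B3LYP-D3(BJ)/def2-SVP in the gas phase. The separated molecules show a 28.6 kcal/mol reaction energy in electronic energy between the separate, relaxed molecules of the two sides at ωB97M-V/def2-TZVP//B3LYP-D3(BJ)/def2-SVP in the gas phase. The blind forecast of 8.0 kcal/mol for the reaction energy in electronic energy between the separate, relaxed molecules of the two sides at ωB97M-V/def2-TZVP//B3LYP-D3(BJ)/def2-SVP in the gas phase was 20.6 kcal/mol too low.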